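How far along its path does the saddle point of this step lie, and where does that place the step among its like?

At the reactant end of the path, before any bond has started to change, the two molecules on the left of `CO[B:5](OC)[CH2:6][CH:8]=[CH2:7].C=C[CH:4]=[O:3]>>C=C[C@@H:4]([CH2:7][CH:8]=[CH2:6])[O:3][B:5](OC)OC` are intact. One molecule, `[CH2:7]=[CH:8][CH2:6][B:5](OC)OC`, has a boron atom, B5, that carries two methoxy groups and an allyl group. That allyl group runs from the methylene carbon C6, which is bonded to boron, through C8, which bears one hydrogen, to the terminal methylene carbon C7, and its double bond lies between C8 and C7. The other molecule, `C=C[CH:4]=[O:3]`, is an aldehyde: its carbonyl carbon C4 bears one hydrogen and a vinyl group, and it is double-bonded to the oxygen O3. As drawn, from left to right, this step is an allylboration of an aldehyde.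

Reading across the arrow, two bonds form and one breaks. C7-C4 forms and joins the terminal carbon of the allyl group to the carbonyl carbon. B5-O3 forms and joins boron to the carbonyl oxygen. C6-B5 breaks, so the allyl group leaves boron at the end opposite to the one that attaches to C4. Three further bonds change their order as drawn: C8-C6 rises to a double bond, C7-C8 drops to a single bond, and O3-C4 drops to a single bond. The allyl unit thus ends up with its double bond between C8 and C6, as a terminal double bond.

The product is `[CH2:6]=[CH:8][CH2:7][C@H:4](C=C)[O:3][B:5](OC)OC`. Its carbon C4 carries one hydrogen, the vinyl group of the aldehyde, the oxygen O3 and the methylene carbon C7, and it is drawn as a stereocentre. Its boron B5 carries three oxygen atoms: O3 and those of the two methoxy groups, which stay on boron on both sides of the arrow. The vinyl group on C4 also stands unchanged on both sides. The reacting atoms are B5, C6, C8, C7, C4 and O3, and at the saddle point they form a ring of six atoms, a chair.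

A bond's progress is the share made of its change in Wiberg bond order from end to end of the path; the energies, electronic, in the gas phase, at B3LYP-D3(BJ)/def2-SVP, count from the complex of the two partners. 8.7 kcal/mol is the barrier, -32.8 kcal/mol the reaction energy. The saddle point in numbers: C7-C4 2.26 Å (bond order 0.31), B5-O3 1.55 Å (bond order 0.69) and C6-B5 1.75 Å (bond order 0.65). There the three forming and breaking bonds have come 41% of their way on the mean; in its class, 67 steps computed alike, the median is 38% and eight of ten lie between 29% and 45%: this step lies inside that span. Up to a reaction energy of -36.4 kcal/mol, their median, these steps make up the more downhill half, with saddle points at a median of 34%; the other half at 43%: in this class the bonds have come less far at the saddle points of the more downhill steps; this step is of the less downhill half. Three classes, computed alike and ordered by their median reaction energies, each with that median and, behind it, the median of how far the bonds have come at its saddle points: this step's class, 67 steps: -36.4 kcal/mol, 38%; a [2+2] cycloaddition of a ketene with a carbonyl compound to a beta-lactone, 342 steps: -30.7 kcal/mol, 34%; a [2+2] cycloreversion of a beta-lactone to a ketene and a carbonyl compound, 143 steps: +25.4 kcal/mol, 62%. In this step's class the bonds have come within 9 points of the class's median in eight of ten or more of the steps: so much to allow for on a next step of the class; less far the more downhill that next step is.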